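`C/[CH:3]=[N+:7](/C)[O-:1].CC(=O)OCC[C:9]#[CH:5]`

Start with the ring of five reacting atoms at the saddle point, C3, N7, O1, C5 and C9, and with the reaction as drawn that brings them into it: `C/[CH:3]=[N+:7](/C)[O-:1].CC(=O)OCC[C:9]#[CH:5]>>CC(=O)OCC[C:9]1=[CH:5][O:1][N:7](C)[C@H:3]1C`. As drawn, from left to right, this step is a 1,3-dipolar cycloaddition of a nitrone to an alkyne.

Read the left side with me. In `C/[CH:3]=[N+:7](/C)[O-:1]`, C3 carries a methyl group and a hydrogen and is double-bonded to N7. N7 carries the positive charge and a second methyl group, and O1, bonded to N7, carries the negative charge. In `CC(=O)OCC[C:9]#[CH:5]`, C5 bears a hydrogen at the end of the triple bond, and C9 carries the chain that ends in the ester group. What must happen? Two bonds form, C3-C9 and O1-C5. C3-N7 drops to a single bond, and C9-C5, triple on the left, is double on the right.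

The saddle point and the minima on both sides were optimised at B3LYP-D3(BJ)/def2-SVP, and every other level you meet here is a single point on those structures. Two questions are open. How high is the barrier at each level? And what does the reaction energy come to at each level?

For everything that comes next, energies are given in electronic energy at B3LYP-D3(BJ)/def2-SVP in the gas phase and a barrier is counted from the separated molecules, unless something else is named. What do the optimised structures themselves give? You get a 9.4 kcal/mol barrier in electronic energy above the separated molecules at B3LYP-D3(BJ)/def2-SVP in the gas phase. Now take the single points in turn. The first brings a 17.6 kcal/mol barrier in electronic energy above the separated molecules at B3LYP/6-31G(d)//B3LYP-D3(BJ)/def2-SVP in the gas phase. What about the second? There you read a 14.4 kcal/mol barrier in electronic energy above the separated molecules at M06-2X/6-311+G(d,p)//B3LYP-D3(BJ)/def2-SVP in the gas phase. A third single point comes to a 16.2 kcal/mol barrier in electronic energy above the separated molecules at M06-2X/def2-TZVP//B3LYP-D3(BJ)/def2-SVP in the gas phase. The fourth gives an 8.1 kcal/mol barrier in electronic energy above the separated molecules at PBE0-D3(BJ)/def2-SVP//B3LYP-D3(BJ)/def2-SVP in the gas phase.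

Now turn to the two ends of the path, the product against the two reactants. Begin again with the optimised structures, which give a -48.1 kcal/mol reaction energy in electronic energy between the separate, relaxed molecules of the two sides at B3LYP-D3(BJ)/def2-SVP in the gas phase. The single points open with a -42.1 kcal/mol reaction energy in electronic energy between the separate, relaxed molecules of the two sides at B3LYP/6-31G(d)//B3LYP-D3(BJ)/def2-SVP in the gas phase. Then you have a -45.7 kcal/mol reaction energy in electronic energy between the separate, relaxed molecules of the two sides at M06-2X/6-311+G(d,p)//B3LYP-D3(BJ)/def2-SVP in the gas phase. Beside it stands a -44.3 kcal/mol reaction energy in electronic energy between the separate, relaxed molecules of the two sides at M06-2X/def2-TZVP//B3LYP-D3(BJ)/def2-SVP in the gas phase. The series closes with a -55.0 kcal/mol reaction energy in electronic energy between the separate, relaxed molecules of the two sides at PBE0-D3(BJ)/def2-SVP//B3LYP-D3(BJ)/def2-SVP in the gas phase.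

How far does each barrier lie from the one at the geometry's own level? Keep the same order. From B3LYP-D3(BJ)/def2-SVP to B3LYP/6-31G(d)//B3LYP-D3(BJ)/def2-SVP the barrier, counted from the separated molecules, rises by 8.2 kcal/mol; both barriers are in electronic energy in the gas phase. For the second single point, from B3LYP-D3(BJ)/def2-SVP to M06-2X/6-311+G(d,p)//B3LYP-D3(BJ)/def2-SVP the barrier, counted from the separated molecules, rises by 5.0 kcal/mol; both barriers are in electronic energy in the gas phase. For the third, from B3LYP-D3(BJ)/def2-SVP to M06-2X/def2-TZVP//B3LYP-D3(BJ)/def2-SVP the barrier, counted from the separated molecules, rises by 6.8 kcal/mol; both barriers are in electronic energy in the gas phase. And for the fourth, from B3LYP-D3(BJ)/def2-SVP to PBE0-D3(BJ)/def2-SVP//B3LYP-D3(BJ)/def2-SVP the barrier, counted from the separated molecules, falls by 1.3 kcal/mol; both barriers are in electronic energy in the gas phase.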